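Let us stand at the board and read what the drawing gives us. `COC(OC)[C@H:3]1[CH:4]=[N:9][CH2:5]1>>COC(OC)/[CH:3]=[CH:4]/[N:9]=[CH2:5]` On the left we have a four-membered ring with one double bond in it. Going round the ring, its atoms are C3, C4, N9 and C5, and C5 is bonded back to C3. C3 carries one hydrogen and the dimethoxymethyl group, a single carbon with two methoxy groups on it. That group is the only substituent on the ring. C4, the neighbour of C3, carries one hydrogen and is joined to N9 by the double bond. N9 has no hydrogen on it. C5 is a methylene carbon lying between N9 and C3. On the right the ring has gone and we have an open chain: the dimethoxymethyl group on C3, then C3 double-bonded to C4, C4 single-bonded to N9, and N9 double-bonded to C5, which is now a methylene end.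

Setting the two sides against each other, we can list the changes. C3-C5 breaks. C3-C4 rises to a double bond. N9-C5 rises to a double bond. C4-N9 drops to a single bond. The step drawn here, read from left to right, is a four-electron ring opening of a 1-azetine. The drawing tells us what changes; it leaves open how the path gets there.

We fix our terms before any numbers go on the board. The level is B3LYP-D3(BJ)/def2-SVP in the gas phase and the energies are given in electronic energy, unless something else is named; a barrier is counted from the minimum at the reactant end of the path. The bond orders are of Wiberg's kind, in the IAO basis.

Now we walk the path from the reactant end, and the atoms to watch are C3 and C5, the pair whose bond breaks. At 4% of the stretch of the path in which the bonds change the electronic energy at B3LYP-D3(BJ)/def2-SVP in the gas phase is 17.5 kcal/mol above the minimum at the reactant end of the path, with C3-C5 at 1.77 Å (bond order 0.92).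

Where does the transition state lie? The transition state lies at 43% of the stretch of the path in which the bonds change, and judged by how far the bond changes have come, the transition state is central. How high does the path go there? The climb comes out as a 33.3 kcal/mol barrier in electronic energy above the minimum at the reactant end of the path at B3LYP-D3(BJ)/def2-SVP in the gas phase. Right beside it stands a 35.9 kcal/mol barrier in electronic energy above the minimum at the reactant end of the path at ωB97M-V/def2-TZVP//B3LYP-D3(BJ)/def2-SVP in the gas phase.

In how many stages do the bond changes run? Along the path the bonds change in one stage. And where does C3-C5 stand in its own change? C3-C5 is half changed at 47% of the stretch of the path in which the bonds change.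

Now we look at C3 and C5 once again. At 77% of the stretch of the path in which the bonds change the electronic energy at B3LYP-D3(BJ)/def2-SVP in the gas phase is 20.5 kcal/mol above the minimum at the reactant end of the path, with C3-C5 at 2.37 Å (bond order 0.20). At 77% of that stretch the path is not yet at its end: the energy there lies 27.4 kcal/mol above the minimum at the product end of the path. The calculation finds a -6.9 kcal/mol reaction energy in electronic energy between the minima at the two ends of the path at B3LYP-D3(BJ)/def2-SVP in the gas phase.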